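The forecaster could see the structures of the reactants and the product, and the bond drawn as forming; it could see no number of the calculation, neither an energy nor a length.

The step as drawn is `[nH]1ncc2c1cc(cc2)Nc1ccnc(n1)N[c:5]1[cH:7][cH:2]cc(Br)c1.[CH3:6]>>c1(nc(N[C:5]2C=C(C=[CH:2][C@H:7]2[CH3:6])Br)ncc1)Nc1cc2c(cc1)cn[nH]2`.

In kind, the step is an attack of a small carbon radical at a ring carbon of a six-membered aromatic ring.

What does the drawing say about the atoms? The methyl carbon C6 joins the ring carbon C7, which carries a hydrogen. C7 has C5 and C2 as ring neighbours, and C5 bears the nitrogen that links this ring to the pyrimidine ring. C7-C6 is the one bond drawn as forming. In the product C7 carries both the methyl group and its hydrogen.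

How high should the barrier be? The forecaster reasoned that the unpaired electron in the adduct would spread over C5, C2 and the carbon bearing bromine. It reasoned that the nitrogen lone pair and the bromine would help to carry that spin. The forecaster expected an electronic barrier slightly below that of plain benzene because of this spin stabilisation. The forecaster expected the free energy barrier to be much larger than the electronic one because two separate species would become one and give up translational and rotational entropy. The forecaster concluded with one figure for the free energy barrier.

How long should the forming bond be at the transition state? The forecaster reasoned that the new carbon-carbon bond would more than pay for the lost aromatic ring, so the transition state should be early. An early transition state should leave C7-C6 well beyond a normal single bond. The forecaster concluded with one figure for that length.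

The barrier is the next question for the calculation. Values are gas-phase free energy (low modes treated after Grimme, 1 atm and 298 K), counted from the isolated molecules. A neural network potential named OrbMol v2 supplied the energies and geometries. The calculation finds a barrier of 17.9 kcal/mol. The blind guess of 15.5 kcal/mol for the barrier was 2.4 kcal/mol too low. The path started from one initial conformer.

Which way does the balance between the two sides go? The step comes with a -5.8 kcal/mol reaction energy, between the separated, relaxed molecules of both sides.

What do the two ring bonds at C7 look like? The optimised ring has a C7-C5 distance of 1.40 Å at the reactant end of the path and C2-C7 at 1.39 Å in the path's first minimum. Next come C7-C5 at 1.42 Å in the transition state and C2-C7 at 1.41 Å at the transition state. The third pair is C7-C5 at 1.51 Å at the path's product end and C2-C7 at 1.50 Å at the product end.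

There remains the new bond. The computed structures hold C7-C6 at 1.54 Å in the path's last minimum and C7-C6 at 2.19 Å in the transition state. The forecast of 2.32 Å for C7-C6 proved 0.13 Å too long. The potential was trained to match ωB97M-V/def2-TZVPD. A shift fitted to DFT on similar steps raised the energy of the separated reactants by four tenths of a kcal/mol.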